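Question: for the rearrangement `[H]/N=C/[N+:8](C)([O-:2])[CH:9]=C>>[H]/N=C/[N:8](C)[O:2][CH:9]=C`, follow the path from reactant to product and say where the transition state lies, how high it is, and how the two changing bonds stand along the way.

The bonds change inside a ring of three atoms: N8, O2 and C9. In the reactant `[H]/N=C/[N+:8](C)([O-:2])[CH:9]=C` the nitrogen N8 carries a formal positive charge and four substituents: a methyl group, the carbon of the imine unit, the oxygen O2 with its formal negative charge, and the vinyl carbon C9. O2 and C9 are both attached to N8 and have no bond to each other. In the product `[H]/N=C/[N:8](C)[O:2][CH:9]=C` the vinyl group sits on oxygen, N8 has three substituents, and the formal charges are gone. Two bonds are involved. C9-O2 forms. N8-C9 breaks. The bond between N8 and O2 is drawn single on both sides and closes the triangle throughout. The vinyl carbon thus passes from nitrogen to the neighbouring oxygen.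

Three things are open. Where on the path does the transition state lie? How high is it? How do the two bonds stand relative to one another at the top?

Two conventions come in ahead of the numbers. For the energies, barriers are counted from the minimum at the reactant end of the path; unless something else is named they are given in electronic energy, in the gas phase, at B3LYP-D3(BJ)/def2-SVP. For the bonds, bond orders are Wiberg bond orders in the IAO basis and charges are IAO charges.

The place to start looking is the reactant side of the triangle, with attention to the distance from C9 to the oxygen and to the bond that still ties C9 to nitrogen. The calculation gives that at 24% of the stretch of the path in which the bonds change the electronic energy at B3LYP-D3(BJ)/def2-SVP in the gas phase is 26.6 kcal/mol above the minimum at the reactant end of the path, with C9-O2 at 1.77 Å (bond order 0.35), N8-C9 at 1.53 Å (0.80).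

Next comes the question of the top of the path. According to the calculation, the transition state comes at 37% of the stretch of the path in which the bonds change, and judged by how far the bond changes have come, the transition state is early. As for the two bonds there, C9-O2 is further along than N8-C9 at the transition state. The progress of each bond can also be located separately. In the calculation, C9-O2 reaches half of its change at 39% of the stretch of the path in which the bonds change, and N8-C9 reaches half of its change at 49% of that stretch. On the form of the profile, the path has a single stage.

Beyond the top, the thing to look at is the same pair of distances on the product side of the triangle, where the vinyl carbon is held by oxygen. The calculation finds that at 77% of the stretch of the path in which the bonds change the electronic energy at B3LYP-D3(BJ)/def2-SVP in the gas phase is 2.0 kcal/mol above the minimum at the reactant end of the path, with C9-O2 at 1.44 Å (bond order 0.92), N8-C9 at 1.88 Å (0.14).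

What remains is the height of the top itself. For the path as followed, the calculation gives a barrier in electronic energy above the minimum at the reactant end of the path at B3LYP-D3(BJ)/def2-SVP in the gas phase that comes to 29.4 kcal/mol. On the same geometries, the second treatment of the energy gives a barrier in electronic energy above the minimum at the reactant end of the path at ωB97M-V/def2-TZVP//B3LYP-D3(BJ)/def2-SVP in the gas phase that comes to 31.1 kcal/mol.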